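`[C:5]([N:2]([CH3:1])[CH3:4])(=[O:6])/[CH:7]=[C:3]1/C(=O)N(c2c(F)cccc12)CC1CCCC1`

I begin with the rings. A benzene ring is fused to a five-membered lactam ring, and the two share a carbon-carbon edge. A cyclopentane ring hangs from the lactam nitrogen through a methylene link. Fluorine sits on the benzene ring, on the carbon beside the one that carries the lactam nitrogen. The lactam carbonyl sits on that nitrogen too, and next to it stands C3. From C3 a double bond reaches out of the ring to C7, which bears a single hydrogen. C7 carries the amide carbonyl carbon C5. Here is the whole molecule: `[C:5]([N:2]([CH3:1])[CH3:4])(=[O:6])/[CH:7]=[C:3]1/C(=O)N(c2c(F)cccc12)CC1CCCC1`. No bond forms or breaks: this is a turn about the bond from carbon to nitrogen in a tertiary amide. I look at the moving part, C5-N2. On C5 sit O6 and C7. On N2 sit two methyl groups, C1 and C4, and nothing else. The lactam, the benzene ring and the cyclopentane ring lie away from the axis, at the far side of C7. A neural network potential named OrbMol v2 supplied both energies and geometries. The drawing leaves me several questions. Where do the two methyl groups go during the turn? How far does C5-N2 stretch at the top of the path? Does N2 keep its shape there? Does C5-C7 stay still, or does the side chain join in? What does the passage cost, and do the ends lie level? I take the methyl groups first. At the start C4 stands on the side of O6, and at the end C1 does. C4 and C1 are alike in the drawing, so any gap between the ends comes from the shape of the rest. I follow the torsions next. The torsion angle O6-C5-N2-C1 goes from about 180° through 62° in the transition structure to about 5°. At the start the torsion angle O6-C5-N2-C4 is about 0°, at the saddle point -62°, at the end about 180°. At the saddle point C4 and C1 straddle the carbonyl plane and lean toward O6. Now I turn to the axis and its nitrogen. At the transition state C5-N2 comes to 1.44 Å; it is 1.36 Å at the start and 1.36 Å at the end. The angle sum at N2 is 360° at the start, about 330° at the transition state and 360° at the end. I look along the neighbouring link. C5-C7 goes from 1.50 Å through 1.48 Å in the transition state to 1.50 Å. A turn about C5-C7 comes with the motion. The twist about C5-C7 (zero when flat) goes from about 80° at the start to about 0° at the saddle and to about 75° at the end. That gives me the shape at all three points. Now I come to the energies. The scale is gas-phase electronic energy, from the starting form, save where noted. The passage costs a 17.4 kcal/mol barrier in electronic energy. The path started from one starting conformer. With the thermal terms added, I write down 17.7 kcal/mol as the free energy of activation at 298 K (low modes treated after Grimme). The end lies at 0.0 kcal/mol in electronic energy against the start, which counts as level. The potential approximates ωB97M-V in def2-TZVPD. The free energy of the step at 298 K comes to -0.4 kcal/mol. Just one of the two paths over the top was calculated.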